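Two bonds have to be made in `C/[CH:2]=[S+:3]/[O-:8].CC(C)(C)C(=O)[CH:7]=[CH2:6]>>CC(C)(C)C(=O)[C@@H:7]1[O:8][S:3][C@@H:2](C)[CH2:6]1`: C2-C6 forms, and O8-C7 forms. Which bonds have to be given up? As drawn, none breaks outright. C2-S3 drops to a single bond, and C6-C7 drops to a single bond. The step drawn here, read from left to right, is a 1,3-dipolar cycloaddition of a sulfine (a thiocarbonyl oxide) to an alkene. The drawn product holds a ring of five atoms: C2, S3, O8, C7 and C6. C2 keeps its methyl group, and C7 keeps the carbonyl group with its tert-butyl group.

Before any number, what has to be known is which structures it belongs to. The saddle point and the minima on both sides were optimised at B3LYP-D3(BJ)/def2-SVP in gas phase. At the saddle point the reacting atoms form a ring of five atoms, in an exo shape, with the carbonyl group on C7 s-cis to the reacting C6-C7 double bond. Every other level named here is a single point on those same structures. That leaves three questions. How high is the barrier at the level that found the structures? What do the other levels give for them? And how far does each of those numbers stand from the one at the geometry's own level?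

To fix the terms, energies are given in electronic energy at B3LYP-D3(BJ)/def2-SVP in the gas phase, unless something else is named, and a barrier is counted from the separated molecules. The calculation starts with a barrier in electronic energy above the separated molecules at B3LYP-D3(BJ)/def2-SVP in the gas phase that comes to 2.1 kcal/mol. The single point with the other basis set brings a barrier in electronic energy above the separated molecules at B3LYP-D3(BJ)/6-31G(d)//B3LYP-D3(BJ)/def2-SVP in the gas phase that comes to 2.8 kcal/mol. Moving to another functional and basis set, the single points yield a barrier in electronic energy above the separated molecules at M06-2X/6-311+G(d,p)//B3LYP-D3(BJ)/def2-SVP in the gas phase that comes to 7.4 kcal/mol. The remaining level brings a barrier in electronic energy above the separated molecules at ωB97X-D/def2-TZVP//B3LYP-D3(BJ)/def2-SVP in the gas phase that comes to 16.1 kcal/mol.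

And what separates the two ends of the step? The level of the geometry has a reaction energy in electronic energy between the separate, relaxed molecules of the two sides at B3LYP-D3(BJ)/def2-SVP in the gas phase that comes to -44.5 kcal/mol. The second level in the same order has a reaction energy in electronic energy between the separate, relaxed molecules of the two sides at B3LYP-D3(BJ)/6-31G(d)//B3LYP-D3(BJ)/def2-SVP in the gas phase that comes to -42.7 kcal/mol. Next comes a reaction energy in electronic energy between the separate, relaxed molecules of the two sides at M06-2X/6-311+G(d,p)//B3LYP-D3(BJ)/def2-SVP in the gas phase that comes to -47.5 kcal/mol. The last entry is a reaction energy in electronic energy between the separate, relaxed molecules of the two sides at ωB97X-D/def2-TZVP//B3LYP-D3(BJ)/def2-SVP in the gas phase that comes to -31.1 kcal/mol.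

How far, then, does each level stand from the geometry's own, and in which direction? Take the barriers in the same order again. Set against B3LYP-D3(BJ)/def2-SVP, B3LYP-D3(BJ)/6-31G(d)//B3LYP-D3(BJ)/def2-SVP moves the barrier, counted from the separated molecules, by 0.7 kcal/mol, which counts as about the same, both in electronic energy in the gas phase. For the next level, set against B3LYP-D3(BJ)/def2-SVP, M06-2X/6-311+G(d,p)//B3LYP-D3(BJ)/def2-SVP raises the barrier, counted from the separated molecules, by 5.3 kcal/mol, both in electronic energy in the gas phase. And for the last one, set against B3LYP-D3(BJ)/def2-SVP, ωB97X-D/def2-TZVP//B3LYP-D3(BJ)/def2-SVP raises the barrier, counted from the separated molecules, by 13.9 kcal/mol, both in electronic energy in the gas phase.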